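Read as drawn, the two molecules of `C[N+:6](=[CH2:3])[N-:2]C(=O)C(F)(F)F.Fc1c(F)c(F)c([C:8]#[CH:9])c(F)c1F>>C[N:6]1[CH2:3][C:8](c2c(F)c(F)c(F)c(F)c2F)=[CH:9][N:2]1C(=O)C(F)(F)F` carry their substituents directly on or beside the reacting atoms. As drawn, from left to right, this step is a 1,3-dipolar cycloaddition of an azomethine imine to an alkyne. In `[CH2:3]=[N+:6](C)[N-:2]C(=O)C(F)(F)F`, N6 bears a methyl group and a formal positive charge, and it is double-bonded to C3, a methylene carbon with two hydrogens and no other substituent. The neighbouring nitrogen, N2, bears the formal negative charge and a trifluoroacetyl group, attached through its carbonyl carbon. In `[CH:9]#[C:8]c1c(F)c(F)c(F)c(F)c1F`, the triple bond C8-C9 joins C8, which bears a pentafluorophenyl ring, to the terminal carbon C9, which bears one hydrogen. Two bonds form in this step. C3-C8 links the methylene carbon to the aryl-bearing alkyne carbon, and N2-C9 links the acylated nitrogen to the terminal alkyne carbon. C3-N6 drops to a single bond, and C8-C9, drawn triple in the alkyne, is drawn double in the product. What is new in `C[N:6]1[CH2:3][C:8](c2c(F)c(F)c(F)c(F)c2F)=[CH:9][N:2]1C(=O)C(F)(F)F` is a five-membered ring that holds both nitrogens and has no formal charges: C3 is now a ring methylene, C8 bears the aryl ring and a bond to C3, and C9 bears its hydrogen and a bond to N2. The geometries come from B3LYP-D3(BJ)/def2-SVP; the barriers, electronic energies in the gas phase, count from the separated molecules. The barrier of this step: 14.6 kcal/mol at B3LYP/def2-SVP; 5.5 kcal/mol at B3LYP-D3(BJ)/def2-SVP; the move, -9.1 kcal/mol. Computed alike, 392 steps of its class show a median move of -8.6 kcal/mol; eight of ten are found in the span from -10.1 kcal/mol to -7.3 kcal/mol: this step lies inside that span. On a next step computed alike the B3LYP/def2-SVP barrier and the class's median together estimate the barrier that B3LYP-D3(BJ)/def2-SVP would give, allowance 1.5 kcal/mol: no fewer than eight of ten counted steps lay within the allowance. By themselves this step's two barriers differ by 9.1 kcal/mol; the sum with the median is 6.0 kcal/mol, 0.5 kcal/mol the distance left: within the allowance. This step is not among the 392 steps counted.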